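`[CH:6]#[N+:4][O-:1].C1C[C:9](=[O:5])C1>>C1C[C:9]2(C1)[O:1][N:4]=[CH:6][O:5]2`

`Br[C:6]#[N+:4][O-:1].C1C[C:9](=[O:5])C1>>Br[C:6]1=[N:4][O:1][C:9]2(CCC2)[O:5]1`

Each of the two reactions drawn here, read from left to right, is a 1,3-dipolar cycloaddition of a nitrile oxide to a carbonyl group.

The single change between the two structures is the group on C6: a hydrogen atom in the hydrogen member, a bromine atom in the bromo member. C6 is the carbon end of the nitrile oxide, triply bonded to N4, which carries a formal positive charge and is joined to O1, with its formal negative charge. The second molecule, the same in both members, is cyclobutanone, a four-membered carbon ring in which C9 bears the carbonyl oxygen O5. In both members two bonds form, C6-O5 and O1-C9, and O5-C9 drops to a single bond. C6-N4 stands as a double bond in the products. The changed group sits directly on C6, an atom that gains a new bond. Each product is a five-membered ring of C6, O5, C9, O1 and N4, spiro-joined at C9 to the four-membered ring, with the hydrogen or the bromine still on C6.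

One set of geometries, from B3LYP-D3(BJ)/def2-SVP, serves both levels; the barriers are given in electronic energy, in the gas phase; the two barriers have the same kind of zero: the separated molecules; no lower barrier is named where the two lie within 1.0 kcal/mol.

For the hydrogen member the barrier at B3LYP-D3(BJ)/def2-SVP is 14.4 kcal/mol, for the bromo member it is 10.6 kcal/mol: the bromo member has the lower barrier, by 3.8 kcal/mol.

At B3LYP-D3(BJ)/def2-TZVP the barrier is 16.8 kcal/mol for the hydrogen member and 12.7 kcal/mol for the bromo member; the bromo member's is the lower by 4.1 kcal/mol.

Between B3LYP-D3(BJ)/def2-SVP and B3LYP-D3(BJ)/def2-TZVP the two barriers move by +2.4 kcal/mol (the hydrogen member) and +2.1 kcal/mol (the bromo member); the gap, the bromo member's barrier less the hydrogen member's, goes from -3.8 kcal/mol to -4.1 kcal/mol: a move of 0.3 kcal/mol.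

For the 38 pairs counted in this class, which 39 reactions make up, the sizes of the moves have these medians: 2.5 kcal/mol for a barrier, 0.3 kcal/mol for a gap; for eight of ten gaps the move is 0.7 kcal/mol or less; the order that is called at B3LYP-D3(BJ)/def2-SVP, in 33 pairs, stands at B3LYP-D3(BJ)/def2-TZVP in 29, is turned round in none and is too close to call in 4; this pair is among those counted.

Where a further pair of the class comes in, the estimate of the gap at B3LYP-D3(BJ)/def2-TZVP is the gap at B3LYP-D3(BJ)/def2-SVP, to within 0.7 kcal/mol in eight cases of ten; a single barrier is another matter: its median move, 2.5 kcal/mol, is at least twice the gap's, 0.3 kcal/mol; these numbers leave aside how near either level comes to the truth.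

This pair's own move of the gap, 0.3 kcal/mol, lies within the 0.7 kcal/mol that covers eight cases of ten; the pair's order holds: the bromo member has the lower barrier at B3LYP-D3(BJ)/def2-SVP and at B3LYP-D3(BJ)/def2-TZVP.

How often such an estimate holds was counted on some computed cases of the class; for further cases it may hold less often.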